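Read as drawn, the reactant `COC(=O)[C@H]1[C@H](C(C)C)[C@@H:7]2[N:5]=[N:4][C@H:2]1[CH:9]=[N:6]2` carries its two substituents one atom away from the carbons that lose nitrogen: a methyl ester on the ring carbon bonded to C2, and an isopropyl group on the ring carbon bonded to C7. C2 and C7 themselves each bear a single hydrogen, and C9 bears one as well. N6 carries no substituent. The change as drawn is `COC(=O)[C@H]1[C@H](C(C)C)[C@@H:7]2[N:5]=[N:4][C@H:2]1[CH:9]=[N:6]2>>COC(=O)[C@H]1[C@H](C(C)C)[CH:7]=[N:6][CH:9]=[CH:2]1.[N:4]#[N:5]`.

The step drawn here, read from left to right, is a retro-Diels-Alder loss of dinitrogen from the bicyclic adduct of an azine and an alkene.

C2 and C7 are the two bridgehead carbons of the reactant. Three bridges of two atoms each join them: N4 and N5, linked by a double bond; C9 and N6, also linked by a double bond; and the two unlabelled ring carbons that carry the ester and the isopropyl group. The neighbours of the two bridgeheads differ as drawn. C2 is bonded to N4, to C9 and to the ring carbon with the ester, whereas C7 is bonded to N5, to N6 and to the ring carbon with the isopropyl group. C7 therefore carries two nitrogens and C2 one.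

Two bonds break in this step, C2-N4 and N5-C7. Each is a carbon-nitrogen single bond, and between them they are the only links of the nitrogen bridge to the rest of the skeleton. With both gone, N4 and N5 leave as dinitrogen, `N#N`, and the link between them, drawn double in the reactant, is drawn triple in that product. The drawing shows no bond between atoms that were unbonded in the reactant.

What remains is `COC(=O)[C@@H]1[CH:2]=[CH:9][N:6]=[CH:7][C@H]1C(C)C`, a single ring of six atoms, five carbons and one nitrogen. Within it the bonds of the former imine bridge are redrawn: C2-C9 rises to a double bond, C7-N6 rises to a double bond, and N6-C9 drops to a single bond. The two ring carbons with the substituents are drawn as in the reactant, each with its hydrogen and its group, and neither takes part in a bond that breaks. The ester stays next to C2 and the isopropyl group stays next to C7.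

Counted from the minimum at the reactant end of the path, the energies are electronic, at B3LYP-D3(BJ)/def2-SVP in the gas phase; how far a bond has come is measured by the share made of its change in Wiberg bond order from end to end of the path. This step's barrier is 7.6 kcal/mol and its reaction energy -31.6 kcal/mol. The saddle point in numbers: C2-N4 1.87 Å (bond order 0.55) and N5-C7 1.78 Å (bond order 0.60). 39%: so far, on the mean, the two breaking bonds have come at the saddle point; over 376 steps of the class, computed alike, the median is 39%, and the middle eight tenths run from 36% to 42%: this step lies inside that span. Halved at the median of their reaction energies, -35.3 kcal/mol, these steps show a median of 38% at the saddle points of the more downhill half and of 39% in the other half: within a point of each other: in this class the two halves do not part; this step is of the less downhill half. Beside two other classes computed alike, from the most downhill on, each with its median reaction energy and the median of how far the bonds have come at its saddle points: this step's class, 376 steps: -35.3 kcal/mol, 39%; a concerted [3,3] rearrangement of an O-allylic thiono compound to the S-allylic thiolo compound, 205 steps: -11.7 kcal/mol, 42%; a cheletropic loss of sulfur dioxide from a 2,7-dihydrothiepine 1,1-dioxide to a hexa-1,3,5-triene whose middle double bond is cis along the chain, 106 steps: +12.3 kcal/mol, 64%. In this step's class the bonds have come within 3 points of the class's median in eight of ten or more of the steps: so much to allow for on a next step of the class. At the more reliable ωB97M-V/def2-TZVP the median reaction energy for the cheletropic loss of sulfur dioxide from a 2,7-dihydrothiepine 1,1-dioxide to a hexa-1,3,5-triene whose middle double bond is cis along the chain would be about +22 kcal/mol in place of +12.3 kcal/mol.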